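Faced with `c1c(ccc(C(=O)Nc2c(OC)cc(-c3cn4c(nc(NC(C)=O)c4)cc3)cn2)c1)-[c:11]1[n:1][n:4][c:6]([n:9][n:8]1)C.[CH2:5]=[CH:7]OC>>[N:9]1=[N:8][C@@:11]2([N:1]=[N:4][C@@:6]1(C)[C@H:7]([CH2:5]2)OC)c1ccc(C(Nc2c(cc(-c3ccc4nc(NC(C)=O)cn4c3)cn2)OC)=O)cc1`, the forecaster thought of an electron-poor tetrazine ring meeting an electron-rich vinyl ether. The forecaster was given the drawings, the bonds that change, the method and what was asked, but no number. This is a cycloaddition of an alkene to a tetrazine, as far as the bicycle that still holds nitrogen. In the substrate, C11 carries the aryl group and C6 carries a methyl group. In the methyl vinyl ether, C7 bears the methoxy group and C5 is the methylene end. Between the drawn sides, C11-C5 and C6-C7 form, C5-C7 becomes a single bond, and N8-N9 and N4-N1 rise to double bonds.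

The forecaster reasoned that the ring would act as the diene through its opposite carbons C11 and C6. It expected both new carbon-carbon bonds to form in one transition state, and it expected clearly unequal progress in them. The forecaster argued that the methoxy group would push electron density onto C5 and make that terminal carbon the nucleophilic end of the alkene. C7 should develop some cationic character and should bond less far than C5. The forecaster thought the methyl group on C6 would slightly lower the electrophilicity of that carbon. It reasoned that the amide-substituted aryl group would be mildly electron-withdrawing and, mistakenly, that this would make C11 the better electrophilic site, whereas a conjugated acceptor on a diene normally favours the far end, here C6. The forecaster concluded that C11-C5 should be the shorter forming bond at the saddle point and that C6-C7 should be the longer one. On the height of the barrier, the forecaster judged that the methyl group would temper the reactivity of the ring. It thought the aryl group would activate the ring only moderately. It expected the vinyl ether to be a modest dienophile. Reaching the adduct should also cost the ring its cyclic conjugation. It expected the bound partners to give up some attraction at the transition state, and it expected that loss to add to the barrier.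

The neural network potential OrbMol v2 yielded the structures and energies. The potential approximates ωB97M-V/def2-TZVPD. Geometries and energies both include a correction from a small network trained on similar steps at the potential's target DFT level. Numbers mean gas-phase electronic energy, measured from the two partners' complex. The balance of the step is a reaction energy of -9.9 kcal/mol between the two end minima. The climb comes out as a barrier of 22.2 kcal/mol. The blind forecast of 18.0 kcal/mol for the barrier lies 4.2 kcal/mol under the calculated value. A single arrangement and conformer of the partners was followed, and a lower one is not ruled out.

The electronic picture of the saddle point comes next. GFN2-xTB supplied charges and Wiberg bond orders. The substrate has taken up electron density at the transition state, and the methyl vinyl ether has given up electron density at the saddle point. The alkene unit shows a bond order of 1.43 for C5-C7 in the transition structure. The ring bonds at one carbon show a bond order of 1.17 for C11-N8 and a bond order of 1.19 for C11-N1. Those at the opposite carbon show a bond order of 1.24 for N9-C6 and a bond order of 1.24 for C6-N4. The nitrogen-nitrogen bonds come to a bond order of 1.56 for N8-N9 and a bond order of 1.54 for N4-N1. The forming bonds carry a bond order of 0.41 for C11-C5 and a bond order of 0.26 for C6-C7.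

What remains is the geometry of those two bonds. For comparison, the new bonds appear as C11-C5 at 1.55 Å in the path's last minimum and C6-C7 at 1.56 Å at the path's end. The optimised structure of the saddle point has C11-C5 at 2.00 Å at the transition state. The guess of 2.08 Å for C11-C5 is 0.08 Å longer than the calculated value. The other new bond appears as C6-C7 at 2.20 Å at the saddle. The guess of 2.40 Å for C6-C7 is 0.20 Å longer than the calculated value.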